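How high is the barrier for `CC[C:4](/[CH:7]=[N:5]/C(C)(C)C)=[N+:6]=[N-:8]>>CC[c:4]1[cH:7][n:5](C(C)(C)C)[n:8][n:6]1`, and how much does that number depend on the level of theory?

Start with the bonds. N5-N8 is the bond to be made: the imine nitrogen N5 has to reach the terminal diazo nitrogen N8. As drawn, no bond is broken, and every atom stays in the molecule. Look at the chain in the reactant. C4 carries the ethyl group and the diazo unit, with N6 bonded to C4 and N8 at the end of the unit, where the formal negative charge sits. C4 is also joined to C7, and C7 is doubly bonded to N5, which bears the tert-butyl group. Closing N5-N8 therefore makes a five-membered ring of C4, C7, N5, N8 and N6. In the drawn product, N5-C7 and C4-N6 drop to single bonds and C7-C4 gains double-bond character. As drawn, from left to right, this step is a ring closure of an alpha-diazoimine to a 1,2,3-triazole.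

The saddle point and the minima on both sides were optimised at B3LYP-D3(BJ)/def2-SVP, and each other level here is a single point on those geometries. How high is the saddle point at each level? And what does each level give for the step as a whole? Here the level is B3LYP-D3(BJ)/def2-SVP in the gas phase, energies are told in electronic energy and a barrier is measured from the reactant at its lowest located minimum, save where something else is named.

The calculation finds a barrier of 8.9 kcal/mol at B3LYP-D3(BJ)/def2-SVP in the gas phase, in electronic energy, above the reactant at its lowest located minimum. A single point on those geometries brings a barrier of 9.3 kcal/mol at ωB97X-D/def2-SVP//B3LYP-D3(BJ)/def2-SVP in the gas phase, in electronic energy, above the reactant at its lowest located minimum. The next one brings a barrier of 10.4 kcal/mol at ωB97X-D/def2-TZVP//B3LYP-D3(BJ)/def2-SVP in the gas phase, in electronic energy, above the reactant at its lowest located minimum.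

Now the step from end to end. The optimisation level yields a -23.7 kcal/mol reaction energy at B3LYP-D3(BJ)/def2-SVP in the gas phase, in electronic energy, between the reactant and the product, each at its lowest located minimum. The first single point yields a -30.6 kcal/mol reaction energy at ωB97X-D/def2-SVP//B3LYP-D3(BJ)/def2-SVP in the gas phase, in electronic energy, between the reactant and the product, each at its lowest located minimum. The second yields a -28.0 kcal/mol reaction energy at ωB97X-D/def2-TZVP//B3LYP-D3(BJ)/def2-SVP in the gas phase, in electronic energy, between the reactant and the product, each at its lowest located minimum.

How far does each barrier stand from the one at the level of the optimisation? Take the levels in the order used for the barriers. Going from B3LYP-D3(BJ)/def2-SVP to ωB97X-D/def2-SVP//B3LYP-D3(BJ)/def2-SVP, in electronic energy in the gas phase, moves the barrier, counted from the reactant at its lowest located minimum, by 0.4 kcal/mol: the two values count as about the same. And for the last level, going from B3LYP-D3(BJ)/def2-SVP to ωB97X-D/def2-TZVP//B3LYP-D3(BJ)/def2-SVP, in electronic energy in the gas phase, raises the barrier, counted from the reactant at its lowest located minimum, by 1.5 kcal/mol.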